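I have one drawing to reason from: `Fc1ccc([C:9]#[N+:8][O-:2])cc1.CS[C:1]#[CH:5]>>CS[c:1]1[o:2][n:8][c:9](-c2ccc(F)cc2)[cH:5]1`.

The forecaster pictured the two ends of the carbon-nitrogen-oxygen chain adding across the triple bond.

The step drawn here, read from left to right, is a 1,3-dipolar cycloaddition of a nitrile oxide to an alkyne.

Partner A is `[O-:2][N+:8]#[C:9]c1ccc(F)cc1`, which bears O2, N8 and C9, and partner B is `[CH:5]#[C:1]SC`, which bears C1 and C5.

I read the atoms off before going on. C9 carries the fluorophenyl ring, and the fluorine sits para to C9. N8 stands between C9 and O2. C1 carries the methylthio group through sulfur. C5 is the terminal alkyne carbon and carries the one hydrogen. Two bonds form, C9-C5 and O2-C1. That closes a five-membered ring of O2, N8, C9, C5 and C1. The fluorophenyl ring ends up on C9, and the methylthio group ends up on C1, next to O2. Good, the atoms are settled.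

Now I go back to the forecaster and follow it step by step. The forecaster reasoned that the methylthio group on C1 would donate through its lone pairs. It reasoned that this donation should push electron density onto C5. The forecaster argued that C5 should therefore be the nucleophilic end of the alkyne. In the forecaster's view C9 should be the electrophilic end of the dipole and O2 the electron-rich end. The forecaster judged that the C9-C5 bond should be well advanced at the transition state. It expected O2-C1 to lag and to stay long. The forecaster reasoned that closing this ring should be strongly exothermic. It concluded that the transition state should come early. It expected both forming bonds to remain much longer than their final values. The forecaster assumed that the para fluorine should make C9 slightly more electrophilic. It expected that small push to ease the barrier above the complex.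

That is the whole forecast. I now set the calculation against it, item by item. I begin with the lengths of the new bonds.

The optimised saddle point has a C9-C5 distance of 2.11 Å at the transition state. The forecast of 2.18 Å for C9-C5 turned out 0.07 Å too long, which counts as a hit.

At the oxygen end, the same structure has an O2-C1 distance of 2.82 Å. The forecast of 2.48 Å for O2-C1 turned out 0.34 Å too short.

To give those lengths a scale, I look at the finished ring, which has a C9-C5 distance of 1.43 Å at the product end of the path and an O2-C1 distance of 1.34 Å.

Next come bond orders and charges. By bond order is meant the Wiberg bond order in the IAO basis, by charge the IAO charge, at B3LYP-D3(BJ)/def2-SVP. How far has each new bond come? At the saddle point the two new bonds show C9-C5 with a bond order of 0.31 at the transition state and O2-C1 with a bond order of 0.13. C9-C5 has covered 25% of the way to its product bond order, and O2-C1 has covered 11% of the way to its product bond order. On average the two forming bonds stand at 18% of their change in bond order. The blind forecast that the transition state would be early holds: the transition state is early.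

I also want the bonds that were there at the start. In the same structure the chain and the triple bond carry N8-O2 with a bond order of 1.42 at the transition state, C9-N8 with a bond order of 2.06 and C5-C1 with a bond order of 2.48. The saddle point also has a synchronicity of 0.61 at the transition state.

Now the electrons. Which partner feeds which? The orbitals come next: the calculation places the HOMO of partner A at -6.5 eV at B3LYP-D3(BJ)/def2-SVP and the LUMO of partner A at -1.6 eV at B3LYP-D3(BJ)/def2-SVP. Beside them stand the HOMO of partner B at -6.2 eV at B3LYP-D3(BJ)/def2-SVP and the LUMO of partner B at -0.1 eV at B3LYP-D3(BJ)/def2-SVP. The gap from the HOMO of partner A to the LUMO of partner B at B3LYP-D3(BJ)/def2-SVP, 6.4 eV, is larger than the gap from the HOMO of partner B to the LUMO of partner A at B3LYP-D3(BJ)/def2-SVP, 4.6 eV. Then the flow of charge. Partner B has given up 0.06 e of charge at the transition state, and partner A has taken up 0.06 e of charge at the transition state.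

Only now do I turn to energy. What follows is electronic energy at ωB97X-D/def2-TZVP on geometries from B3LYP-D3(BJ)/def2-SVP in the gas phase, with each barrier counted from the complex of the two partners, wherever nothing else is named. The whole step comes with a reaction energy that comes to -76.0 kcal/mol in electronic energy between the minima at the two ends of the path at ωB97X-D/def2-TZVP//B3LYP-D3(BJ)/def2-SVP in the gas phase.

What must the partners pay to reach the saddle point? The optimised structures come with a 16.5 kcal/mol barrier in electronic energy above the complex of the two partners at B3LYP-D3(BJ)/def2-SVP in the gas phase. The 14.1 kcal/mol of electronic energy to distort partner A, the 6.0 kcal/mol of electronic energy to distort partner B and the electronic interaction energy of -11.5 kcal/mol between them add up to the barrier of 8.6 kcal/mol in electronic energy above the separated molecules at B3LYP-D3(BJ)/def2-SVP in the gas phase. One caution: in a basis of this size each partner borrows the other's basis functions once the two are close, which lowers the complex and the transition state by a few kcal/mol against the separated molecules (basis-set superposition).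

And the surrounding medium? Going from the gas phase to the SMD (solvation model based on density) continuum model of toluene at B3LYP-D3(BJ)/def2-SVP, in electronic energy, raises the barrier, counted from the separated molecules, by 1.7 kcal/mol. Going from the gas phase to the SMD (solvation model based on density) continuum model of acetonitrile at B3LYP-D3(BJ)/def2-SVP, in electronic energy, raises the barrier, counted from the separated molecules, by 2.3 kcal/mol.

The last question is the height of the climb from the complex. Here the calculation gives a 21.0 kcal/mol barrier in electronic energy above the complex of the two partners at ωB97X-D/def2-TZVP//B3LYP-D3(BJ)/def2-SVP in the gas phase. The blind forecast of 13.5 kcal/mol for the barrier in electronic energy above the complex of the two partners at ωB97X-D/def2-TZVP//B3LYP-D3(BJ)/def2-SVP in the gas phase turned out 7.5 kcal/mol too low.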